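`COC(=O)[C:6]1=[C:9](C(F)(F)F)[C@H:11]2[C:2](=O)[O:3][C@@H:7]1[C:10](Cl)=[CH:1]2`

The bridgehead carbon C7 carries a hydrogen and the ring oxygen O3, and its neighbours are C6, with the ester group, and C10, with the chlorine. The other bridgehead, C11, carries a hydrogen and the carbonyl carbon C2, and its neighbours are C9, with the trifluoromethyl group, and C1, with a hydrogen. The step as drawn is `COC(=O)[C:6]1=[C:9](C(F)(F)F)[C@H:11]2[C:2](=O)[O:3][C@@H:7]1[C:10](Cl)=[CH:1]2>>O=[C:2]=[O:3].COC(=O)[c:6]1[cH:7][c:10](Cl)[cH:1][cH:11][c:9]1C(F)(F)F`.

The step drawn here, read from left to right, is a retro-Diels-Alder loss of carbon dioxide from the bicyclic adduct of a 2-pyrone and an alkyne.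

What has to change? C11-C2 and C7-O3 break, and O3-C2 rises to a double bond. The atoms C2 and O3 leave as carbon dioxide, and the six carbons left behind make up a benzene ring.

How high should the climb be, and how far down should the step go? The forecaster reasoned that the benzene ring should already be forming at the saddle point, and that this should keep the climb beneath that of a step releasing a plain alkene. It reasoned that the new ring and the stability of carbon dioxide should make the reaction energy large and negative.

So how high is the barrier? Energies are given in electronic energy at ωB97M-V/def2-TZVP//B3LYP-D3(BJ)/def2-SVP in the gas phase, unless something else is named, and a barrier is counted from the reactant at its lowest located minimum. The calculation gives a barrier of 21.0 kcal/mol in electronic energy above the reactant at its lowest located minimum at ωB97M-V/def2-TZVP//B3LYP-D3(BJ)/def2-SVP in the gas phase. The blind forecast of 27.0 kcal/mol for the barrier in electronic energy above the reactant at its lowest located minimum at ωB97M-V/def2-TZVP//B3LYP-D3(BJ)/def2-SVP in the gas phase came out 6.0 kcal/mol too high.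

Does that number stay put when the kind of energy changes? The next entry is a barrier of 19.1 kcal/mol in electronic energy with zero-point energy above the reactant at its lowest located minimum at ωB97M-V/def2-TZVP//B3LYP-D3(BJ)/def2-SVP in the gas phase. The enthalpy of activation is the difference in heat content between the saddle point and the reactant, vibrational and thermal terms included. Here the saddle point stands at a barrier of 19.2 kcal/mol in enthalpy above the reactant at its lowest located minimum at ωB97M-V/def2-TZVP//B3LYP-D3(BJ)/def2-SVP in the gas phase. The step then shows a barrier of 19.3 kcal/mol in free energy (harmonic, 1 atm) above the reactant at its lowest located minimum at ωB97M-V/def2-TZVP//B3LYP-D3(BJ)/def2-SVP in the gas phase. Handling the low modes differently yields a barrier of 19.1 kcal/mol in free energy (low modes after Grimme, 1 atm) above the reactant at its lowest located minimum at ωB97M-V/def2-TZVP//B3LYP-D3(BJ)/def2-SVP in the gas phase. The other standard state brings a barrier of 19.3 kcal/mol in free energy (harmonic, 1 M) above the reactant at its lowest located minimum at ωB97M-V/def2-TZVP//B3LYP-D3(BJ)/def2-SVP in the gas phase and a barrier of 19.1 kcal/mol in free energy (low modes after Grimme, 1 M) above the reactant at its lowest located minimum at ωB97M-V/def2-TZVP//B3LYP-D3(BJ)/def2-SVP in the gas phase.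

What happens when the geometries stay and the level changes? On the geometries optimised at B3LYP-D3(BJ)/def2-SVP, the saddle point's and those of the minima on both sides, the barrier in electronic energy above the reactant at its lowest located minimum in the gas phase comes to 16.4 kcal/mol at B3LYP-D3(BJ)/def2-SVP, 15.9 kcal/mol at B3LYP/6-31G(d), 21.9 kcal/mol at M06-2X/6-31G(d), 21.8 kcal/mol at ωB97X-D/def2-SVP and 21.0 kcal/mol at ωB97M-V/def2-TZVP.

How does each level stand beside the one that built the geometries? Set against B3LYP-D3(BJ)/def2-SVP, B3LYP/6-31G(d)//B3LYP-D3(BJ)/def2-SVP moves the barrier, counted from the reactant at its lowest located minimum, by 0.5 kcal/mol, which counts as about the same, both in electronic energy in the gas phase. Next, set against B3LYP-D3(BJ)/def2-SVP, M06-2X/6-31G(d)//B3LYP-D3(BJ)/def2-SVP raises the barrier, counted from the reactant at its lowest located minimum, by 5.5 kcal/mol, both in electronic energy in the gas phase. Finally, set against B3LYP-D3(BJ)/def2-SVP, ωB97X-D/def2-SVP//B3LYP-D3(BJ)/def2-SVP raises the barrier, counted from the reactant at its lowest located minimum, by 5.4 kcal/mol, both in electronic energy in the gas phase.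

Where does the step lead? The path closes with a reaction energy of -49.5 kcal/mol in electronic energy between the minima at the two ends of the path at ωB97M-V/def2-TZVP//B3LYP-D3(BJ)/def2-SVP in the gas phase. The step also shows a reaction energy of -54.0 kcal/mol in electronic energy between the minima at the two ends of the path at B3LYP-D3(BJ)/def2-SVP in the gas phase. The calculation adds a reaction energy of -45.5 kcal/mol in electronic energy between the separate, relaxed molecules of the two sides at ωB97M-V/def2-TZVP//B3LYP-D3(BJ)/def2-SVP in the gas phase. The blind forecast of -40.0 kcal/mol for the reaction energy in electronic energy between the separate, relaxed molecules of the two sides at ωB97M-V/def2-TZVP//B3LYP-D3(BJ)/def2-SVP in the gas phase came out 5.5 kcal/mol too high.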